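Let us put the starting molecule on the board: `CN(C)C(=O)[CH2:8][C:6](C)([CH3:7])[Se@:3](C)=[O:1]`. We begin at C6, the carbon that carries the selenium. Four groups sit on it: the selenium atom Se3, two methyl groups and a methylene carbon. Se3 bears a methyl group of its own and the oxygen O1, drawn with a double bond. Past the methylene carbon, which we label C8, stands the carbonyl carbon of the dimethylamide group. C6 itself holds no hydrogen. The neighbours that do are the two methyl carbons and C8.

That gives us a fork, and here is the first branch: `CN(C)C(=O)C[C:6](C)([CH3:7])[Se@:3](C)=[O:1]>>CN(C)C(=O)C[C:6](C)=[CH2:7].C[Se:3][OH:1]`. This is the methyl hydrogen path. The reacting methyl carbon is C7 and its departing hydrogen is H7. H7-O1 forms, H7-C7 breaks, C6-Se3 breaks, Se3-O1 drops to a single bond, and C7-C6 rises to a double bond. The alkene on this branch is `C=C(C)CC(=O)N(C)C`.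

Here is the second branch: `CN(C)C(=O)[CH2:8][C:6](C)(C)[Se@:3](C)=[O:1]>>CN(C)C(=O)[CH:8]=[C:6](C)C.C[Se:3][OH:1]`. This is the methylene hydrogen path, and the departing hydrogen is H8 on C8. H8-O1 forms, H8-C8 breaks, C6-Se3 breaks, Se3-O1 drops to a single bond, and C8-C6 rises to a double bond. The alkene on this branch is `CC(C)=CC(=O)N(C)C`, with the carbonyl group attached directly to its double bond. The selenium fragment is `C[Se]O` on both branches. In each path one bond forms and two break. The paths part only over the carbon that gives up its hydrogen.

What would someone expect who sees these drawings and no numbers? The forecaster reasoned that the acidity of the departing hydrogen should be the controlling factor. The forecaster argued that C8 would give up its hydrogen more readily because it stands next to the amide carbonyl. It reasoned that the charge developing on C8 should spread onto the carbonyl oxygen. It expected the forming double bond to be conjugated with the amide as well. The forecaster thought that the hydrogen on C7 would be an ordinary one with no such help. The forecaster judged that eclipsing between the amide group and the two methyl groups on C6 should erode part of that advantage. The forecaster expected that the methylene hydrogen path would have the lower barrier, and it guessed a margin for the gap.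

Now the energies. What follows is electronic energy at ωB97M-V/def2-TZVP on geometries from B3LYP-D3(BJ)/def2-SVP in the gas phase, with each barrier counted from the reactant at its lowest located minimum, wherever nothing else is named. The blind forecast that the methylene hydrogen path would have the lower barrier holds: the barrier in electronic energy above the reactant at its lowest located minimum at ωB97M-V/def2-TZVP//B3LYP-D3(BJ)/def2-SVP in the gas phase on the methylene hydrogen path, 18.9 kcal/mol, is lower than that on the methyl hydrogen path, 25.4 kcal/mol. The blind forecast of 3.0 kcal/mol for the gap by which the methylene hydrogen path would lie below the other, both barriers taken in electronic energy above the reactant at its lowest located minimum at ωB97M-V/def2-TZVP//B3LYP-D3(BJ)/def2-SVP in the gas phase, came out 3.5 kcal/mol too small.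

We can write the outcome for the pair on the board. The methylene hydrogen path is favoured over the methyl hydrogen path, of the paths computed: the barrier in electronic energy above the reactant at its lowest located minimum at ωB97M-V/def2-TZVP//B3LYP-D3(BJ)/def2-SVP in the gas phase of the methyl hydrogen path lies 6.5 kcal/mol above that of the methylene hydrogen path. We also write down the barriers on the geometry's own level: the barrier in electronic energy above the reactant at its lowest located minimum at B3LYP-D3(BJ)/def2-SVP in the gas phase on the methyl hydrogen path, 16.9 kcal/mol, is higher than that on the methylene hydrogen path, 11.2 kcal/mol. Next we add the two reaction energies: the reaction energy in electronic energy between the separate, relaxed molecules of the two sides at ωB97M-V/def2-TZVP//B3LYP-D3(BJ)/def2-SVP in the gas phase on the methylene hydrogen path, 1.9 kcal/mol, is lower than that on the methyl hydrogen path, 4.2 kcal/mol.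

Now for the transition states themselves. Bond orders are Wiberg bond orders in the IAO basis, at B3LYP-D3(BJ)/def2-SVP. The transition state is central in both paths. We start with the methyl hydrogen path and take its three bonds in the order we drew them. H7-O1 stands at 52% of its change in bond order at the transition state of the methyl hydrogen path, H7-C7 stands at 48% of its change in bond order, and C6-Se3 stands at 48% of its change in bond order. Taking the three as a set, the three forming and breaking bonds have made 49% of their change in bond order on average, and this saddle point comes with a synchronicity of 0.98 at the transition state of the methyl hydrogen path.

We ask the same questions of the methylene hydrogen path. Its transition state is s-cis: the non-reacting carbonyl group on C8 has its oxygen on the same side of its bond to C8 as the forming double bond C8-C6. H8-O1 stands at 48% of its change in bond order at the transition state of the methylene hydrogen path, H8-C8 stands at 50% of its change in bond order, and C6-Se3 stands at 31% of its change in bond order. Across the three, the three forming and breaking bonds have made 43% of their change in bond order on average, and this saddle point comes with a synchronicity of 0.86 at the transition state of the methylene hydrogen path.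

Let us look at the hydrogen between its two partners: at the transition state of the methylene hydrogen path, H8-C8 and H8-O1 are about equally far along. Now we bring in the carbon-selenium bond: at the transition state of the methylene hydrogen path, C6-Se3 is less advanced than H8-O1, and H8-C8 is further along than C6-Se3 at the transition state of the methylene hydrogen path.

We can now set the two transition states side by side, one question at a time. For the three bonds as a group, the mean share of their change in bond order that the three forming and breaking bonds have made at the transition state of the methyl hydrogen path, 49%, is larger than that at the transition state of the methylene hydrogen path, 43%. Beside it goes a second comparison: the synchronicity at the transition state of the methylene hydrogen path, 0.86, is smaller than that at the transition state of the methyl hydrogen path, 0.98. Then comes the bond to selenium: the share of its change in bond order that C6-Se3 has made at the transition state of the methylene hydrogen path, 31%, is smaller than that at the transition state of the methyl hydrogen path, 48%.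

And does the share of its change in bond order that C6-Se3 has made go along with the barrier here?

In this pair the lower barrier in electronic energy above the reactant at its lowest located minimum at ωB97M-V/def2-TZVP//B3LYP-D3(BJ)/def2-SVP in the gas phase goes with the smaller share of its change in bond order that C6-Se3 has made at the transition state.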